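`C[Si](C)(C)O/[CH:4]=[CH:1]/[O:2][CH2:7][C:5]#[CH:9]>>C[Si](C)(C)O[C@H:4]([CH:9]=[C:5]=[CH2:7])[CH:1]=[O:2]`

`c1ccc(O/[CH:4]=[CH:1]/[O:2][CH2:7][C:5]#[CH:9])cc1>>c1ccc(O[C@@H:4]([CH:9]=[C:5]=[CH2:7])[CH:1]=[O:2])cc1`

As drawn, from left to right, either reaction is a propargyl Claisen-type [3,3]-sigmatropic rearrangement to an allene.

Both reactions use the same chain of six atoms: C4 is double-bonded to C1, C1 is joined to O2, O2 to the methylene carbon C7, C7 to C5, and C5 is triple-bonded to the terminal alkyne carbon C9. The starting material in the trimethylsiloxy member and in the phenoxy member alike is a propargyl vinyl ether. In both, a new bond forms between C4 and C9, and O2-C7 breaks. The bonds in between change with them: C1-O2 rises to a double bond, C7-C5 rises to a double bond, C4-C1 drops to a single bond, and C5-C9 goes from triple to double. The one change between the members is the group on C4, bonded through its oxygen. In the trimethylsiloxy member that oxygen carries a silicon with three methyl groups; in the phenoxy member it carries a benzene ring. This group sits directly on an atom that gains a bond, C4 being one end of the new C4-C9 bond. Each product is an aldehyde, with C1 as the carbonyl carbon and O2 as its oxygen. C4 holds the changed group, one hydrogen, C1 and C9, and C9, C5 and C7 form an allene ending in a methylene at C7.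

The geometries come from B3LYP-D3(BJ)/def2-SVP for both levels; electronic energy and the gas phase apply to every barrier here; two barriers that lie 1.0 kcal/mol or less apart count as too close to call; for either member a barrier is the height above the reactant at its lowest located minimum.

The barriers at B3LYP-D3(BJ)/def2-SVP are 22.6 kcal/mol for the trimethylsiloxy member and 24.0 kcal/mol for the phenoxy member; the trimethylsiloxy member's is the lower by 1.4 kcal/mol.

At B3LYP-D3(BJ)/def2-TZVP the barrier is 21.4 kcal/mol for the trimethylsiloxy member and 22.5 kcal/mol for the phenoxy member: the trimethylsiloxy member has the lower barrier, by 1.1 kcal/mol.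

Going from B3LYP-D3(BJ)/def2-SVP to B3LYP-D3(BJ)/def2-TZVP, the barrier of the trimethylsiloxy member moves by -1.2 kcal/mol, that of the phenoxy member by -1.5 kcal/mol; with its sign, as the phenoxy member's barrier less the trimethylsiloxy member's, the gap reads +1.4 kcal/mol and then +1.1 kcal/mol: a move of 0.3 kcal/mol.

For the 79 pairs counted in this class, which 54 reactions make up, a single barrier moves by a median of 1.2 kcal/mol, the gap of a pair by a median of 0.3 kcal/mol, signs left aside; eight of ten gaps stay within 0.4 kcal/mol; counted over the 64 pairs whose gap is called at B3LYP-D3(BJ)/def2-SVP: the same order at B3LYP-D3(BJ)/def2-TZVP in 64, the other order in none, too close to call in none; this pair is one of those counted.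

When a further pair of the class is taken up, the gap at B3LYP-D3(BJ)/def2-TZVP is estimated as the gap at B3LYP-D3(BJ)/def2-SVP, plus or minus 0.4 kcal/mol in eight cases of ten; the barriers themselves move at least twice as far: 1.2 kcal/mol in the median against 0.3 kcal/mol; these numbers are on the change of level alone, not on how true either level is.

For this pair the gap's move is 0.3 kcal/mol: within the 0.4 kcal/mol that covers eight cases of ten; the pair's order holds: the trimethylsiloxy member has the lower barrier at B3LYP-D3(BJ)/def2-SVP and at B3LYP-D3(BJ)/def2-TZVP.

How often such an estimate holds was counted on some computed cases of the class; for further cases it may hold less often.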